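On the alkene `COC(OC)[C:2](C)=[CH2:3]`, C2 carries a methyl group and a dimethoxymethyl group, while C3 is a bare methylene end. The partner `[CH:7]#[N+:9][NH-:8]` has one hydrogen on C7 and one on N8, with N9 between them; N9 bears the positive formal charge and N8 the negative one. The step as drawn is `[CH:7]#[N+:9][NH-:8].COC(OC)[C:2](C)=[CH2:3]>>COC(OC)[C@@:2]1(C)[CH:7]=[N:9][NH:8][CH2:3]1`. The step drawn here, read from left to right, is a 1,3-dipolar cycloaddition of a nitrile imine to an alkene. Two bonds form, C7-C2 and N8-C3, and a five-membered ring closes. C2 stays attached to both of its groups and becomes a ring carbon, and C3 becomes a ring methylene bonded to N8.

From these structures the forecaster reasoned that a small and reactive dipole with no aryl group should add to a simple alkene with ease. It reasoned that C7 should pay a penalty for meeting the substituted C2 in place of the open C3. The forecaster thought that this penalty and a mild electronic mismatch should push the barrier up somewhat. For the overall change it reasoned that a carbon-nitrogen triple bond and a carbon-carbon double bond should give way to two sigma bonds and a carbon-nitrogen double bond. The forecaster expected the loss of the high-energy dipole and the closure of the ring to make the step strongly favourable. It thought the quaternary centre at C2 should change this only slightly.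

What the saddle point costs is the next question. For all that follows, here the level is ωB97M-V/def2-TZVP//B3LYP-D3(BJ)/def2-SVP in the gas phase, energies are told in electronic energy and a barrier is measured from the separated molecules, save where something else is named. The calculation places the saddle point at a 9.4 kcal/mol barrier at ωB97M-V/def2-TZVP//B3LYP-D3(BJ)/def2-SVP in the gas phase, in electronic energy, above the separated molecules. As to that climb, the blind forecast of 14.0 kcal/mol for the barrier in electronic energy above the separated molecules at ωB97M-V/def2-TZVP//B3LYP-D3(BJ)/def2-SVP in the gas phase was 4.6 kcal/mol too high.

This bare value is the start of a ladder of other kinds of energy for one and the same saddle point. The first correction yields a 10.9 kcal/mol barrier at ωB97M-V/def2-TZVP//B3LYP-D3(BJ)/def2-SVP in the gas phase, in electronic energy with zero-point energy, above the separated molecules. Next comes a 10.2 kcal/mol barrier at ωB97M-V/def2-TZVP//B3LYP-D3(BJ)/def2-SVP in the gas phase, in enthalpy, above the separated molecules.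

The free energy of activation is the Gibbs energy of the saddle point minus that of the separated molecules in their standard state, the quantity that transition state theory connects to a rate constant. Its first form here is a 23.0 kcal/mol barrier at ωB97M-V/def2-TZVP//B3LYP-D3(BJ)/def2-SVP in the gas phase, in free energy (harmonic, 1 atm), above the separated molecules. The treatment of the low modes is the next choice, and it yields a 23.3 kcal/mol barrier at ωB97M-V/def2-TZVP//B3LYP-D3(BJ)/def2-SVP in the gas phase, in free energy (low modes after Grimme, 1 atm), above the separated molecules. The standard state is the final choice, which gives a 21.1 kcal/mol barrier at ωB97M-V/def2-TZVP//B3LYP-D3(BJ)/def2-SVP in the gas phase, in free energy (harmonic, 1 M), above the separated molecules. Both choices at once give a 21.4 kcal/mol barrier at ωB97M-V/def2-TZVP//B3LYP-D3(BJ)/def2-SVP in the gas phase, in free energy (low modes after Grimme, 1 M), above the separated molecules.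

The step leads to the ring. The path has a -62.2 kcal/mol reaction energy at ωB97M-V/def2-TZVP//B3LYP-D3(BJ)/def2-SVP in the gas phase, in electronic energy, between the minima at the two ends of the path. The geometry method shows a -55.5 kcal/mol reaction energy at B3LYP-D3(BJ)/def2-SVP in the gas phase, in electronic energy, between the minima at the two ends of the path. The relaxed molecules show a -67.2 kcal/mol reaction energy at ωB97M-V/def2-TZVP//B3LYP-D3(BJ)/def2-SVP in the gas phase, in electronic energy, between the separate, relaxed molecules of the two sides. The blind forecast of -55.0 kcal/mol for the reaction energy in electronic energy between the separate, relaxed molecules of the two sides at ωB97M-V/def2-TZVP//B3LYP-D3(BJ)/def2-SVP in the gas phase was 12.2 kcal/mol too high.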